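Start with the ylide `[CH2-:1]/[N+:2](C)=[CH:6]\[C:8](C)=O`. Its nitrogen N2 bears a methyl group and stands between C1, a bare methylene end, and C6, which bears an acetyl group. The partner is the alkyne `[CH:5]#[C:4]c1ncco1`, whose carbon C4 bears a five-membered ring holding oxygen and nitrogen, while C5 at the other end bears a hydrogen. In `C=C/[CH:6]=[N+:2](\[CH2-:1])C` one group is swapped: C6 bears a vinyl group in place of the acetyl group, and the alkyne stays as it was. The reaction of the acetyl member, as drawn, is `C/[N+:2]([CH2-:1])=[CH:6]/[C:8](C)=O.c1coc([C:4]#[CH:5])n1>>C[N:2]1[CH2:1][CH:5]=[C:4](c2ncco2)[C@H:6]1[C:8](C)=O`. Two bonds form, C6-C4 and C1-C5, and a five-membered ring closes; the vinyl member forms the same two bonds. The swapped group sits directly on C6, an atom that gains a bond.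

From these structures the forecaster reasoned that the filled orbital of the ylide would push into the empty orbital of the alkyne. The forecaster expected the acetyl carbonyl to draw the ylide charge into itself and pull that filled orbital down, which should raise the barrier. The forecaster thought a vinyl group a much weaker pull on charge, and it expected C6 to stay a good nucleophilic end. The forecaster concluded that the vinyl ylide would have the lower barrier by a moderate margin.

Unless something else is named, barriers are counted from the separated molecules and given in electronic energy, in the gas phase, at ωB97M-V/def2-TZVP//B3LYP-D3(BJ)/def2-SVP. The blind forecast that the vinyl member would have the lower barrier holds: the barrier in electronic energy above the separated molecules at ωB97M-V/def2-TZVP//B3LYP-D3(BJ)/def2-SVP in the gas phase for the vinyl member, -2.2 kcal/mol, is lower than that for the acetyl member, 3.1 kcal/mol. On the size of the gap, the blind forecast of 2.5 kcal/mol for the gap by which the vinyl member would lie below the other, both barriers taken in electronic energy above the separated molecules at ωB97M-V/def2-TZVP//B3LYP-D3(BJ)/def2-SVP in the gas phase, came out 2.8 kcal/mol too small.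

With the vinyl group on C6, the barrier in electronic energy above the separated molecules at ωB97M-V/def2-TZVP//B3LYP-D3(BJ)/def2-SVP in the gas phase of the vinyl member lies 5.3 kcal/mol below that of the acetyl member. In the calculation, the barrier in electronic energy above the separated molecules at B3LYP-D3(BJ)/def2-SVP in the gas phase for the vinyl member, -6.6 kcal/mol, is lower than that for the acetyl member, -2.2 kcal/mol.

Now the transition states, one bond at a time. The swapped group sits on C6, and the bond to ask about now is C6-C4. The optimised structures show that C6-C4 at the transition state of the vinyl member, 2.82 Å, is longer than that bond at the transition state of the acetyl member, 2.72 Å. Bond orders are Wiberg bond orders in the IAO basis, at B3LYP-D3(BJ)/def2-SVP. On that measure, the share of its change in bond order that C6-C4 has made at the transition state of the acetyl member, 13%, and that at the transition state of the vinyl member, 8%, are about the same.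

Then comes C1-C5, between the methylene end of the ylide and the alkyne carbon that bears the hydrogen. In the computed geometries, C1-C5 at the transition state of the vinyl member, 2.32 Å, is longer than that bond at the transition state of the acetyl member, 2.20 Å. The share of its change in bond order that C1-C5 has made at the transition state of the acetyl member, 31%, is larger than that at the transition state of the vinyl member, 23%.

Each member can also be read on its own. Within the acetyl member, at the transition state of the acetyl member, C1-C5 is further along than C6-C4, and C1-C5 at the transition state of the acetyl member, 2.20 Å, is shorter than C6-C4, 2.72 Å. Within the vinyl member, C6-C4 at the transition state of the vinyl member, 2.82 Å, is longer than C1-C5, 2.32 Å. The transition state is early in both members.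

Where does the step end? The acetyl member gives `CC(=O)[C@@H]1C(c2ncco2)=CCN1C` and the vinyl member gives `C=C[C@H]1C(c2ncco2)=CCN1C`. Each product is a five-membered ring holding the nitrogen, and the old triple bond stays in that ring as a double bond, while the N2-C6 double bond has become a single bond. For these two products, the reaction energy in electronic energy between the separate, relaxed molecules of the two sides at ωB97M-V/def2-TZVP//B3LYP-D3(BJ)/def2-SVP in the gas phase for the acetyl member, -77.2 kcal/mol, is higher than that for the vinyl member, -87.2 kcal/mol.

Does the C1-C5 distance at the transition state go along with the barrier in this pair?

In this pair the lower barrier in electronic energy above the separated molecules at ωB97M-V/def2-TZVP//B3LYP-D3(BJ)/def2-SVP in the gas phase goes with the longer C1-C5 distance at the transition state.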